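`C=[C:2]1[O:5][C:1](=O)[C@@:9]1(C)c1ccccn1>>C=[C:2]=[C:9](C)c1ccccn1.O=[C:1]=[O:5]`

`C=[C:2]1[O:5][C:1](=O)[C@@:9]1(C)c1ccncc1>>C=[C:2]=[C:9](C)c1ccncc1.O=[C:1]=[O:5]`

As drawn, from left to right, either reaction is a loss of carbon dioxide from a 4-alkylidene beta-lactone to an allene.

What stays the same in the 2-pyridyl member and the 4-pyridyl member: the four-membered lactone ring, the places of its substituents, and every bond that changes. Going round the ring: C1 is the carbonyl carbon and is bonded to the ring oxygen O5. O5 is bonded to C2, and C2 carries an exocyclic methylene, a carbon-carbon double bond pointing out of the ring in the drawing. C9 sits between C2 and C1 and carries a methyl group and a pyridine ring. As drawn, two bonds break in both members: C9-C1 and O5-C2. C9-C2 rises to a double bond, which gives the allene chain of methylene carbon, C2 and C9. C1-O5 rises to a double bond, and C1 departs with O5 and its carbonyl oxygen as carbon dioxide. The other product is the allene, with the methyl group and the pyridine ring on C9.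

The one change is the place of the pyridine nitrogen. The ring is attached directly to C9, one end of the breaking C9-C1 bond. In the 2-pyridyl member the nitrogen is right next to the ring carbon joined to C9. In the 4-pyridyl member the nitrogen stands opposite that ring carbon, across the ring.

All barriers here come from one level, B3LYP-D3(BJ)/def2-SVP, in the gas phase; at 1.0 kcal/mol or less a gap counts as too close to call; no structure is optimised anew for the other kind of energy: geometries and harmonic frequencies are those of B3LYP-D3(BJ)/def2-SVP; the two barriers have the same kind of zero: the reactant at its lowest located minimum; the free energies are for 298.15 K, each molecule taken as an ideal gas at 1 atm.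

For the 2-pyridyl member the barrier in electronic energy is 47.6 kcal/mol, for the 4-pyridyl member it is 46.2 kcal/mol, a gap of 1.4 kcal/mol with the 4-pyridyl member as the lower.

In free energy the calculation gives 43.6 kcal/mol for the 2-pyridyl member and 42.9 kcal/mol for the 4-pyridyl member; the gap, 0.7 kcal/mol, is too close to call.

From electronic energy to free energy the 2-pyridyl member's barrier moves by -4.0 kcal/mol and the 4-pyridyl member's by -3.3 kcal/mol; the gap, the 4-pyridyl member's barrier less the 2-pyridyl member's, goes from -1.4 kcal/mol to -0.7 kcal/mol: a move of 0.7 kcal/mol.

Over 48 counted pairs, made of 48 reactions of this class, 4.0 kcal/mol is the median size of a barrier's move and 0.6 kcal/mol that of a gap's; eight of ten gaps move by 0.8 kcal/mol or less; the order that is called in electronic energy, in 35 pairs, stands in free energy in 31, is turned round in none and is too close to call in 4; this pair is one of those counted.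

With a further pair of the class in view, carry the gap over from electronic energy to free energy unchanged and allow 0.8 kcal/mol, which covers eight cases of ten; a barrier by itself moves by 4.0 kcal/mol in the median, at least twice as far as a gap (0.6 kcal/mol); these numbers leave aside how near the harmonic treatment comes to the truth.

The gap of this pair moves by 0.7 kcal/mol, which lies within the 0.8 kcal/mol that covers eight cases of ten; and the order that is called in electronic energy cannot be called in free energy.

How often such an estimate holds was counted on some computed cases of the class; for further cases it may hold less often.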